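`CS[c:5]1o[cH:9][cH:4][cH:6]1.C=CC(=O)[CH:7]=[CH2:3]`

Two new bonds have to be made here, C5-C3 and C9-C7, and nothing has to be broken outright. The furan `CS[c:5]1o[cH:9][cH:4][cH:6]1` carries a methylthio group on C5, next to the ring oxygen, and a plain hydrogen on C9 on the other side of that oxygen. Its partner is the divinyl ketone `C=CC(=O)[CH:7]=[CH2:3]`, which offers one of its two vinyl groups, the methylene end C3 and the carbon C7 next to the carbonyl group. In the same step C5-C6 drops to a single bond, C4-C9 drops to a single bond, C3-C7 drops to a single bond, and C6-C4 rises to a double bond. The outcome is the oxygen-bridged bicycle `C=CC(=O)[C@@H]1C[C@@]2(SC)C=C[C@@H]1O2`, with the second vinyl group of the ketone untouched. At the saddle point the reacting atoms form a ring of six, and the approach studied is the exo one with the enone s-cis.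

How high is the climb to that saddle point? And from where is it counted, at which level, in which surroundings? One saddle point can carry several numbers. The convention used throughout is this one: energies are given in electronic energy at ωB97M-V/def2-TZVP//B3LYP-D3(BJ)/def2-SVP in the gas phase, unless something else is named, and a barrier is counted from the separated molecules.

With that settled, the calculation finds a barrier of 17.0 kcal/mol in electronic energy above the separated molecules at ωB97M-V/def2-TZVP//B3LYP-D3(BJ)/def2-SVP in the gas phase.

What does the count give if the two molecules have already met? Furan and ketone form a complex on the way in, and from that starting point the same saddle point shows a barrier of 21.8 kcal/mol in electronic energy above the complex of the two partners at ωB97M-V/def2-TZVP//B3LYP-D3(BJ)/def2-SVP in the gas phase. At the level of the geometries the two zeros can be set against each other as well: counted from the complex of the two partners the barrier in electronic energy at B3LYP-D3(BJ)/def2-SVP in the gas phase is 8.5 kcal/mol higher than counted from the separated molecules. One caution: in a basis of this size each partner borrows the other's basis functions once the two are close, which lowers the complex and the transition state by a few kcal/mol against the separated molecules (basis-set superposition).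

Next comes the level of theory. What do other methods make of the very same structures? Here, keeping the structures of the saddle point and of the minima on both sides as B3LYP-D3(BJ)/def2-SVP gave them, the barrier in electronic energy above the separated molecules in the gas phase is 12.8 kcal/mol at B3LYP-D3(BJ)/def2-SVP, 13.4 kcal/mol at M06-2X/6-31G(d), 8.9 kcal/mol at PBE0-D3(BJ)/def2-SVP, 19.7 kcal/mol at ωB97X-D/def2-TZVP and 17.0 kcal/mol at ωB97M-V/def2-TZVP. Taken one by one against the geometry's own method, in electronic energy in the gas phase, the change from B3LYP-D3(BJ)/def2-SVP to M06-2X/6-31G(d)//B3LYP-D3(BJ)/def2-SVP moves the barrier, counted from the separated molecules, by 0.6 kcal/mol, which counts as about the same. With the next functional, in electronic energy in the gas phase, the change from B3LYP-D3(BJ)/def2-SVP to PBE0-D3(BJ)/def2-SVP//B3LYP-D3(BJ)/def2-SVP lowers the barrier, counted from the separated molecules, by 4.0 kcal/mol. With the third, in electronic energy in the gas phase, the change from B3LYP-D3(BJ)/def2-SVP to ωB97X-D/def2-TZVP//B3LYP-D3(BJ)/def2-SVP raises the barrier, counted from the separated molecules, by 6.9 kcal/mol.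

Does a solvent around the reacting pair change the count? For the hydrocarbon medium, going from the gas phase to a conductor-like polarizable continuum model of toluene at B3LYP-D3(BJ)/def2-SVP, in electronic energy, moves the barrier, counted from the separated molecules, by 0.2 kcal/mol, which counts as about the same, and going from the gas phase to the SMD (solvation model based on density) continuum model of toluene at B3LYP-D3(BJ)/def2-SVP, in electronic energy, moves the barrier, counted from the separated molecules, by 0.5 kcal/mol, which counts as about the same. For the nitrile medium, going from the gas phase to a conductor-like polarizable continuum model of acetonitrile at B3LYP-D3(BJ)/def2-SVP, in electronic energy, moves the barrier, counted from the separated molecules, by 0.3 kcal/mol, which counts as about the same, and going from the gas phase to the SMD (solvation model based on density) continuum model of acetonitrile at B3LYP-D3(BJ)/def2-SVP, in electronic energy, moves the barrier, counted from the separated molecules, by 0.1 kcal/mol, which counts as about the same.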